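Let us start with what the forecaster could see, and what not. It had the two structures, the list of bonds that change, and the method; it had no number from the calculation. You can look at the same material: the reactant `C[C@@H:3]1[C:6](=O)[NH:9][CH:7]=[CH:8]1` is a ring of five atoms, and the open chain `[H]/[N:9]=[CH:7]/[CH:8]=[C:3](/C)[CH:6]=O` is what comes out of it.

What has to happen? Read it off the drawing. C3-H3 breaks and C6-H3 forms, so the hydrogen goes from the methyl-bearing carbon to the carbonyl carbon next to it. N9-C6 breaks, and that opens the ring. C3-C8 rises to a double bond, C8-C7 drops to a single bond, and C7-N9 rises to a double bond. The reacting atoms H3, C3, C8, C7, N9 and C6 make a loop of six.

How did the forecast run from there? The forecaster reasoned that the hydrogen would have to hop between two directly bonded carbons in a compact bridging arrangement. It reasoned that the amide bond would be stiffened by delocalization of the nitrogen lone pair and that this stabilization would be lost on the way. It thought that a hydridic shift onto a carbonyl carbon would get no real assistance from its surroundings. The forecaster held that the conjugation of the open chain would pay off mainly past the saddle point, so the barrier was expected to be high. The forecaster concluded that the transition state would lie past the midpoint of the path. The new bond to hydrogen should then already be fairly short, and the amide bond should be well stretched with the ring substantially opened.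

Now to the calculation, geometry to begin with. The saddle point shows C6-H3 at 1.23 Å and C3-H3 at 1.76 Å and N9-C6 at 1.52 Å at the transition state. For N9-C6 you can set beside that N9-C6 measuring 1.38 Å at the reactant end of the path. How far has each bond come? A convention is needed here: bond orders are Wiberg bond orders in the IAO basis and charges are IAO charges, at B3LYP-D3(BJ)/def2-SVP. The calculation finds that C3-H3 stands at 81% of its change in bond order at the transition state, that C6-H3 stands at 68% of its change in bond order, and that N9-C6 stands at 29% of its change in bond order. As for the sequence, along the path C3-H3 and C6-H3 change together, and along the path N9-C6 lags behind C6-H3. The calculation also finds that the path runs in one stage.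

And the energy? Again a convention: energies are given in electronic energy at ωB97M-V/def2-TZVP//B3LYP-D3(BJ)/def2-SVP in the gas phase, unless something else is named, and a barrier is counted from the minimum at the reactant end of the path. The calculation gives a barrier of 52.9 kcal/mol in electronic energy above the minimum at the reactant end of the path at ωB97M-V/def2-TZVP//B3LYP-D3(BJ)/def2-SVP in the gas phase. The other end of the path lies at a reaction energy of 32.7 kcal/mol in electronic energy between the minima at the two ends of the path at ωB97M-V/def2-TZVP//B3LYP-D3(BJ)/def2-SVP in the gas phase.

That leaves the verdicts, one guess at a time. On the height of the climb: the blind forecast of 62.0 kcal/mol for the barrier in electronic energy above the minimum at the reactant end of the path at ωB97M-V/def2-TZVP//B3LYP-D3(BJ)/def2-SVP in the gas phase came out 9.1 kcal/mol too high. On the bond to hydrogen at the carbonyl carbon: the blind forecast of 1.30 Å for C6-H3 at the transition state came out 0.07 Å too long, which counts as a hit. On the amide bond: the forecast of 2.00 Å for N9-C6 came out 0.48 Å too long. On the place of the saddle point along the path: the blind forecast that the transition state would be late does not hold: this is a central transition state.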